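Which bonds are made and which bonds change in the step `[F:6][C:9][F:8].CC(C)(C1CC1)[C:4]#[CH:3]>>CC(C)(C1CC1)[C:4]1=[CH:3][C@@:9]1([F:6])[F:8]`, and what barrier does the step have?

The step drawn here, read from left to right, is an addition of a singlet carbene to an alkyne (a cyclopropene forms).

Two bonds have to be made, C9-C3 and C9-C4, and no bond has to be broken outright. Both new bonds run from the same atom, C9, to the two ends of one existing bond, C3-C4. That bond is a triple bond in the alkyne and a double bond in the product. F6-C9 and C9-F8 are single bonds on both sides of the arrow.

The carbene `[F:6][C:9][F:8]` is difluorocarbene, a neutral species of three atoms. Its central carbon is C9, which is bonded to F6 and F8 and to nothing else. The alkyne `[CH:3]#[C:4]C(C)(C)C1CC1` has eight carbons, and its triple bond stands at the end of the chain. C3 is the terminal carbon and carries one hydrogen. C4 carries a quaternary carbon, which bears two methyl groups and a cyclopropyl group. These groups stand one atom away from C4, and none of their bonds is among those that change.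

The product `CC(C)([C:4]1=[CH:3][C:9]1([F:6])[F:8])C1CC1` contains a new three-membered ring of C3, C4 and C9, a cyclopropene. C9 now has four bonds, to F6, F8, C3 and C4, and is the saturated corner of that ring. C3 still bears its hydrogen, and C4 still bears the quaternary carbon, which now links the new ring to the cyclopropyl ring.

Barriers from the separated molecules, in electronic energy, in the gas phase, on geometries optimised at B3LYP-D3(BJ)/def2-SVP.

10.4 kcal/mol at B3LYP/def2-SVP, 6.0 kcal/mol at B3LYP-D3(BJ)/def2-SVP: this step's barrier moves by -4.4 kcal/mol between the two.

Eight of ten of the 35 steps of its class computed alike show a move between -5.2 kcal/mol and -4.3 kcal/mol, with a median of -4.8 kcal/mol: this step lies inside that span.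

Add the class's median to a barrier at B3LYP/def2-SVP: in eight of ten or more of these steps the sum lay within 0.5 kcal/mol of the barrier at B3LYP-D3(BJ)/def2-SVP; on a next step of the class allow for as much.

For this step the sum is 5.6 kcal/mol and the barrier at B3LYP-D3(BJ)/def2-SVP 6.0 kcal/mol: 0.4 kcal/mol apart, within the allowance; without the median added the miss is 4.4 kcal/mol; this step is one of the 35 steps counted.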